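The bonds of this step change in a ring of six reacting atoms, and the reaction as drawn is `CC(=O)O/[CH:1]=[CH:6]/[CH:4]=[CH2:9].C[C:3](c1ccco1)=[S:7]>>CC(=O)O[C@@H:1]1[CH:6]=[CH:4][CH2:9][S:7][C@:3]1(C)c1ccco1`. The step drawn here, read from left to right, is a hetero-Diels-Alder reaction of a diene with a thiocarbonyl compound. Four of the six ring atoms, C1, C6, C4 and C9, are the chain of `[CH2:9]=[CH:4]/[CH:6]=[CH:1]/OC(C)=O`, which bears an acetoxy group on C1 and ends in a methylene group at C9. The other two, C3 and S7, are the carbon and the sulfur of `C[C:3](=[S:7])c1ccco1`, where C3 carries a methyl group and a furan ring.

Two new bonds join the molecules: C1-C3 forms at the carbon of the thiocarbonyl group, and C9-S7 forms at its sulfur. Within the ring, C3-S7 drops to a single bond, C1-C6 drops to a single bond, C4-C9 drops to a single bond, and C6-C4 rises to a double bond. The saddle point of this change has the endo shape.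

That one saddle point poses plain questions. How high does it lie above the two separated molecules? How much does that height depend on the level of theory used for the energy, on geometries that stay untouched? What becomes of it in a continuum medium? And where does the step end?

Any height needs its terms fixed in advance: energies are given in electronic energy at ωB97M-V/def2-TZVP//B3LYP-D3(BJ)/def2-SVP in the gas phase and a barrier is counted from the separated molecules, unless something else is named. For the endo saddle point, the calculation finds a 15.1 kcal/mol barrier at ωB97M-V/def2-TZVP//B3LYP-D3(BJ)/def2-SVP in the gas phase, in electronic energy, above the separated molecules.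

With the geometries unchanged, the electronic energy can be evaluated anew with other functionals and basis sets. The barrier in electronic energy above the separated molecules in the gas phase, always with the saddle point and the minima on both sides as optimised at B3LYP-D3(BJ)/def2-SVP, comes to 7.0 kcal/mol at B3LYP-D3(BJ)/def2-SVP, 11.1 kcal/mol at M06-2X/6-31G(d), 15.4 kcal/mol at ωB97X-D/6-311+G(d,p), 12.1 kcal/mol at ωB97X-D/def2-SVP and 15.1 kcal/mol at ωB97M-V/def2-TZVP. Each of these values can be set against the level on which the structures were optimised. Taking the first alternative, in electronic energy in the gas phase, the change from B3LYP-D3(BJ)/def2-SVP to M06-2X/6-31G(d)//B3LYP-D3(BJ)/def2-SVP raises the barrier, counted from the separated molecules, by 4.1 kcal/mol. The next comparison brings in a further functional: in electronic energy in the gas phase, the change from B3LYP-D3(BJ)/def2-SVP to ωB97X-D/def2-SVP//B3LYP-D3(BJ)/def2-SVP raises the barrier, counted from the separated molecules, by 5.1 kcal/mol. That functional also appears with a second basis set: in electronic energy in the gas phase, the change from B3LYP-D3(BJ)/def2-SVP to ωB97X-D/6-311+G(d,p)//B3LYP-D3(BJ)/def2-SVP raises the barrier, counted from the separated molecules, by 8.4 kcal/mol.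

The medium comes last, and for this comparison the energies stay at the level of the geometries. One pair of calculations keeps a single solvent and changes the continuum model: the barrier, counted from the separated molecules, rises by 1.3 kcal/mol on the way from the gas phase into a conductor-like polarizable continuum model of toluene, at B3LYP-D3(BJ)/def2-SVP, in electronic energy, and the barrier, counted from the separated molecules, rises by 2.1 kcal/mol on the way from the gas phase into the SMD (solvation model based on density) continuum model of toluene, at B3LYP-D3(BJ)/def2-SVP, in electronic energy. The second pair does the same with the other solvent: the barrier, counted from the separated molecules, rises by 2.4 kcal/mol on the way from the gas phase into a conductor-like polarizable continuum model of acetonitrile, at B3LYP-D3(BJ)/def2-SVP, in electronic energy, and the barrier, counted from the separated molecules, rises by 2.3 kcal/mol on the way from the gas phase into the SMD (solvation model based on density) continuum model of acetonitrile, at B3LYP-D3(BJ)/def2-SVP, in electronic energy.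

The step leads to the sulfur-containing six-membered ring of `CC(=O)O[C@@H]1C=CCS[C@]1(C)c1ccco1`. The path has a -24.6 kcal/mol reaction energy at ωB97M-V/def2-TZVP//B3LYP-D3(BJ)/def2-SVP in the gas phase, in electronic energy, between the minima at the two ends of the path. It also has a -16.2 kcal/mol reaction energy at B3LYP-D3(BJ)/def2-SVP in the gas phase, in electronic energy, between the minima at the two ends of the path.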